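Next to the metal sit the groups that answer your question of what this iron complex does to the ketone: `CCCN(CCC)[C@@H]1CCn2c(ccc2[C:7](C)=[O:4])C1.[FeH2:5]<-1<-2(<-[P:6](CC[NH:1]2CC[P:3]1(C)C)(C)C)<-[C-]#[O+]>>CCCN(CCC)[C@@H]1CCn2c(ccc2[C@@H:7](C)[O-:4])C1.[FeH+:5]<-1<-2(<-[P:3](C)(C)CC[NH:1]1CC[P:6]2(C)C)<-[C-]#[O+]`. The ligands of Fe5 at the start include carbon monoxide and an amine pincer with two dimethylphosphino arms. Read the metal first: an ethylene bridge runs from N1 to each phosphorus, P3 and P6, N1 carries H1, and Fe5 also carries the hydrogens H5a and H5b. The source of both geometries and energies is the neural network potential OrbMol v2. An arrow in the drawing is a bond whose two electrons come from the ligand. The other partner is a ketone: C7 is bonded to O4, to a methyl group and to a pyrrole ring. The nitrogen of that pyrrole is shared with a saturated ring, and this ring carries a dipropylamino group at its stereocentre. As drawn, the step is a hydride transfer from iron to a carbonyl carbon, which gives an ion pair. Which atoms move? As drawn, C7-H5a forms, and Fe5-H5a breaks. In the product half of the drawing, C7 carries the former H5a and a defined configuration, O4 carries a negative charge and Fe5 a positive charge, while H5b and the carbon monoxide stay on the iron. The carbon bearing the dipropylamino group keeps its drawn configuration through the step.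

The drawing leaves several things open, and each gets its answer here. How do the partners sit before the step? At the start the two drawn molecules lie together as one complex. Which spin state does the iron hold? The complex was taken as a singlet throughout. What becomes of H1? H1 stays on N1, and at the end it holds O4 in an ion pair, and its own move was not followed. Does H5a part from Fe5 entirely? The drawing omits it, but at the end H5a is still held by Fe5 as well. What about distances in the starting form and the final form? Bond lengths at the start and the end are left out, as too few were checked.

Now take the moving hydrogen. At the top of the barrier C7-H5a measures 1.57 Å, and at the top of the barrier Fe5-H5a comes to 1.67 Å. Next comes the oxygen and its contact with the hydrogen on the amine. At the top of the barrier O4···H1 stands at 1.66 Å, and N1-H1 is 1.04 Å at the top of the barrier. The ketone bond itself comes after that. At the top of the barrier O4-C7 comes to 1.27 Å. The remaining ligands finish the picture. At the top of the barrier Fe5-H5b comes to 1.53 Å, and at the top of the barrier Fe5-N1 stands at 2.06 Å. Fe5-P6 is 2.19 Å at the top of the barrier, and Fe5-P3 measures 2.18 Å at the top of the barrier.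

Last, the energies. OrbMol v2 approximates ωB97M-V/def2-TZVPD, and a small network trained at that level on similar steps corrected the electronic energies. Zero-point energy is missing from the electronic energies, and a hydrogen moves in this step. The measure is gas-phase electronic energy, from the starting minimum. From there the step climbs over a barrier that comes to 9.2 kcal/mol. The start is one located arrangement of the partners, in one conformer, which need not be the lowest. The second minimum sits 6.7 kcal/mol above the first. The final form then faces an activation barrier of 2.5 kcal/mol for the way back. One barrier of the step, forward or back, lies near the method's error.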